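I start with what is drawn. The first molecule is `N#Cc1ccoc1`, a five-membered ring with one oxygen. Its labelled form is `N#C[c:5]1[cH:4][cH:6]o[cH:3]1`. C5 carries the cyano group. C3 and C6 are the two ring carbons next to the ring oxygen. C4 sits between C5 and C6. The second molecule is `O=CC1CC1`, labelled `C1CC1[CH:9]=[O:8]`. C9 is the aldehyde carbon, it bears the cyclopropyl ring, and O8 is its oxygen.

Now the bonds. C6-C9 forms. C3-O8 forms. C9-O8 drops to a single bond. C4-C5 rises to a double bond. The reacting atoms close a ring of six at the transition state, in the exo shape. The product is `N#C[C:5]1=[CH:4][C@H:6]2O[C@@H:3]1[O:8][C@@H:9]2C1CC1`, a bridged bicycle in which C3 is bonded to two oxygens.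

How high is the climb? The forecaster reasoned that the five-membered ring must give up its cyclic stabilisation. It reasoned that a carbonyl pi bond is strong and polar, so it would be a reluctant partner. The cyano group was thought to pull electron density out of the ring and to weaken the match further. A hard step was expected.

What of the energy balance? The forecaster argued that two new sigma bonds replace two pi bonds, and that the carbon-oxygen bonds at C3 should help. It thought that the lost stabilisation and the tension of the bicycle would take back part of this. The product was expected to lie below the reactants.

I need a convention: unless something else is named, an energy here is an electronic energy at ωB97M-V/def2-TZVP on geometries from B3LYP-D3(BJ)/def2-SVP in the gas phase, and a barrier is counted from the separated molecules. For the climb I get a barrier of 29.3 kcal/mol in electronic energy above the separated molecules at ωB97M-V/def2-TZVP//B3LYP-D3(BJ)/def2-SVP in the gas phase. The blind forecast of 30.0 kcal/mol for the barrier in electronic energy above the separated molecules at ωB97M-V/def2-TZVP//B3LYP-D3(BJ)/def2-SVP in the gas phase was 0.7 kcal/mol too high, which counts as a hit. On the balance of the two sides, the blind forecast of -8.0 kcal/mol for the reaction energy in electronic energy between the separate, relaxed molecules of the two sides at ωB97M-V/def2-TZVP//B3LYP-D3(BJ)/def2-SVP in the gas phase was 12.8 kcal/mol too low.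

Next, the starting point of the count. The two partners form a complex, and from it the same saddle point has a barrier of 32.5 kcal/mol in electronic energy above the complex of the two partners at ωB97M-V/def2-TZVP//B3LYP-D3(BJ)/def2-SVP in the gas phase. At the geometry's own level, counted from the complex of the two partners the barrier in electronic energy at B3LYP-D3(BJ)/def2-SVP in the gas phase is 4.2 kcal/mol higher than counted from the separated molecules. The depth of the complex is no sharp number here: in a double-zeta basis close partners borrow each other's basis functions, and that lowers both the complex and the transition state by a few kcal/mol against the separated molecules.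

Now the level, with the geometries fixed. I set all five side by side: keeping the structures of the saddle point and of the minima on both sides as B3LYP-D3(BJ)/def2-SVP gave them, the barrier in electronic energy above the separated molecules in the gas phase is 28.5 kcal/mol at B3LYP-D3(BJ)/def2-SVP, 29.2 kcal/mol at M06-2X/6-311+G(d,p), 26.1 kcal/mol at PBE0-D3(BJ)/def2-TZVP, 31.9 kcal/mol at ωB97X-D/def2-TZVP and 29.3 kcal/mol at ωB97M-V/def2-TZVP. I take the shifts one at a time. Going from B3LYP-D3(BJ)/def2-SVP to M06-2X/6-311+G(d,p)//B3LYP-D3(BJ)/def2-SVP, in electronic energy in the gas phase, moves the barrier, counted from the separated molecules, by 0.7 kcal/mol, which counts as about the same. Going from B3LYP-D3(BJ)/def2-SVP to PBE0-D3(BJ)/def2-TZVP//B3LYP-D3(BJ)/def2-SVP, in electronic energy in the gas phase, lowers the barrier, counted from the separated molecules, by 2.5 kcal/mol. Going from B3LYP-D3(BJ)/def2-SVP to ωB97X-D/def2-TZVP//B3LYP-D3(BJ)/def2-SVP, in electronic energy in the gas phase, raises the barrier, counted from the separated molecules, by 3.4 kcal/mol.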